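`CCO[C@@H:8](C)[C:6](=O)[N:9]=[N+:5]=[N-:7]`

The bonds to be made and broken, C8-N9 on the one hand, C8-C6 and N9-N5 on the other, are read off the reaction `CCO[C@@H:8](C)[C:6](=O)[N:9]=[N+:5]=[N-:7]>>CCO[C@@H:8](C)[N:9]=[C:6]=O.[N:5]#[N:7]`. The step drawn here, read from left to right, is a Curtius rearrangement.

What is the starting molecule? It is an acyl azide, an open chain with no ring. C6 is the carbonyl carbon, double-bonded to an oxygen atom that carries no label. Its two further neighbours are the stereocentre C8 and the azide nitrogen N9. The azide is a chain of three nitrogen atoms, N9, N5 and N7, with the formal positive charge on N5 and the formal negative charge on N7.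

What sits at C8? Besides its bond to C6, this carbon bears an ethoxy group through its oxygen atom, a methyl group and a hydrogen atom. None of these three substituents has a bond on the list of changes.

Which bonds change? C8-C6 breaks and C8-N9 forms, so C8 passes from C6 to the neighbouring N9. N9-N5 breaks. C6-N9 rises to a double bond, and N5-N7, drawn double in the reactant, is drawn triple in the product.

What is new in the products? C8 now bears an isocyanate group, and N5 and N7 stand apart as a molecule of dinitrogen. Both products are drawn with no formal charges.

What does the drawing show at C8? N9 takes the place of C6 there, and the stereo mark is unchanged.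

On geometries from B3LYP-D3(BJ)/def2-SVP throughout: electronic energies in the gas phase, with barriers from the reactant at its lowest located minimum. -5.6 kcal/mol: by so much this step's barrier moves from B3LYP-D3(BJ)/def2-SVP, 34.0 kcal/mol, to ωB97M-V/def2-TZVP, 28.4 kcal/mol. Over 203 steps of the class, computed alike, that change has a median of -8.0 kcal/mol; its middle eight tenths run from -9.1 kcal/mol to -7.2 kcal/mol: this step lies over the upper end of that span. The barrier at B3LYP-D3(BJ)/def2-SVP with the class's median added came within 1.1 kcal/mol of the barrier at ωB97M-V/def2-TZVP in eight of ten or more of these steps: allow for as much on a next step of the class. For this step the sum did not come within the allowance: 26.0 kcal/mol, 2.4 kcal/mol from its barrier at ωB97M-V/def2-TZVP.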